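`C[CH:1]=[CH2:5].[H]/[N:3]=[N:8]/N`

Four bonds to hydrogen change hands. C1-H1 breaks and C5-H5 breaks. N3-H1 forms and N8-H5 forms. That is my bookkeeping, read straight off `C[CH:1]=[CH2:5].[H]/[N:3]=[N:8]/N>>C[C:1]#[CH:5].N[NH:8][NH2:3]`.

I look at the partners. `[CH2:5]=[CH:1]C` carries H1 on C1 and H5 on C5, and these two carbons are joined by the double bond. `[H]/[N:3]=[N:8]/N` has N3 and N8 joined by a double bond as well, with an amino group on N8. Both hydrogens leave the carbon side and land on the nitrogen side. What remains of the carbon partner is `[CH:5]#[C:1]C`, where C1-C5 is drawn as a triple bond. The nitrogen partner ends as `NNN`, a chain of three nitrogens with single bonds only.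

Now I count the atoms that take part: C1, H1, N3, N8, H5, C5. At the saddle point these reacting atoms form a ring of six.

I commit to that and move to the energies. The saddle point and the minima on both sides were optimised at one level; the other levels are single points on those geometries. My convention: the level is B3LYP-D3(BJ)/def2-SVP in the gas phase and the energies are given in electronic energy, unless something else is named; a barrier is counted from the separated molecules.

How high is the barrier, and how does the value move when the level changes? How does the reaction energy move?

I take the barriers. The calculation gives this result: the barrier in electronic energy above the separated molecules in the gas phase, always with the saddle point and the minima on both sides as optimised at B3LYP-D3(BJ)/def2-SVP, comes to 59.8 kcal/mol at B3LYP-D3(BJ)/def2-SVP, 63.7 kcal/mol at B3LYP/def2-SVP and 64.8 kcal/mol at M06-2X/def2-TZVP.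

Next the reaction energies, in the same order of levels. At the geometry's own level the calculation gives a reaction energy in electronic energy between the separate, relaxed molecules of the two sides at B3LYP-D3(BJ)/def2-SVP in the gas phase that comes to 38.3 kcal/mol. With the dispersion term left out it gives a reaction energy in electronic energy between the separate, relaxed molecules of the two sides at B3LYP/def2-SVP//B3LYP-D3(BJ)/def2-SVP in the gas phase that comes to 37.9 kcal/mol. The third level gives a reaction energy in electronic energy between the separate, relaxed molecules of the two sides at M06-2X/def2-TZVP//B3LYP-D3(BJ)/def2-SVP in the gas phase that comes to 30.7 kcal/mol.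

Now the shifts of the barrier. For the dispersion term, the calculation finds that at B3LYP-D3(BJ)/def2-SVP, in electronic energy, the D3(BJ) dispersion term lowers the barrier, counted from the separated molecules, by 3.8 kcal/mol. For the change of level, it finds that going from B3LYP-D3(BJ)/def2-SVP to M06-2X/def2-TZVP//B3LYP-D3(BJ)/def2-SVP, in electronic energy in the gas phase, raises the barrier, counted from the separated molecules, by 5.0 kcal/mol.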